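I start with the bond that turns. It is a single bond, and it joins a five-membered ring to a benzene ring. I find that same link in all three drawings. The step, each time, is the passage of two joined aromatic rings through one plane. I want one consistent set of numbers for all of them. The neural network potential OrbMol v2 produced the energies and geometries. I go through the structures in turn and read what flanks each axis.

The first is `n1c(cccc1)[C:7]([c:4]1co[n:5][c:2]1-[c:8]1[c:3](ccc[c:6]1Cl)[Cl:1])=O`, compound P. Its C2-C8 bond links an isoxazole ring to a benzene ring. N5 sits in the five-membered ring beside the ring oxygen. C7 is a ketone carbon, and it also holds a pyridine ring, joined through the carbon next to the pyridine nitrogen. Next to the axis of compound P, C6 bears a chlorine, C3 bears a chlorine, C4 bears an acyl carbon and N5 is bare. In the flat form of compound P C4 lines up with C3, and N5 with C6.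

Then comes `[cH:11]1[c:15]([c:9](Cl)ccc1)-[c:12]1[n:10]c(o[c:14]1[C:16](N1CCN(c2c(C)ccc(C)c2)CC1)=O)C`, compound Q. Here C12-C15 links an oxazole ring to a benzene ring. The oxazole carries a methyl group on the carbon between its oxygen and N10. C16 is an amide carbon, and its nitrogen belongs to a piperazine ring. That ring carries a dimethylphenyl group on its other nitrogen. Of the four atoms beside the axis of compound Q, N10 is bare, C14 bears an acyl carbon, C11 bears a hydrogen and C9 bears a chlorine. In the flat form of compound Q C14 lines up with C11, and N10 with C9.

The third is `c1([n:17][c:22](-[c:21]2[cH:20]ccc(Cl)[c:19]2Cl)[c:24](C(=[O:23])OCC)s1)-c1ccncc1`, compound R. Its C22-C21 bond links a thiazole ring to a benzene ring. The carbon between the ring sulfur and N17 carries a pyridine ring, joined through the carbon opposite the pyridine nitrogen. C24 holds an ethyl ester, and O23 is the carbonyl oxygen of that ester. The benzene ring holds a second chlorine on the carbon next to C19. Next to the axis of compound R, C19 bears a chlorine, C20 bears a hydrogen, C24 bears an acyl carbon and N17 is bare. At the saddle point C24 of compound R faces C20 and N17 faces C19.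

I now have the neighbours of each axis in view. How do the three barriers rank? I go to the numbers, and I begin with the oxazole.

Counting starts at the starting form, with gas-phase electronic energy. I read a climb of 5.1 kcal/mol to the saddle point for compound Q. Each barrier comes from one starting conformer only. The twist about C12-C15 of compound Q reads 2° in the transition state, against about 60° at the start and about 60° at the end. Where C14 of compound Q passes C11, C16···H11 closes to 2.35 Å at the saddle. The step of compound Q ends 1.1 kcal/mol above its start.

I move on to the thiazole and its ester. Next I find a climb of 11.5 kcal/mol to the saddle point for compound R. The twist of one ring against the other of compound R reads 3° in the transition structure, against about 80° at the start and about 75° at the end. Where C24 of compound R passes C20, O23···H20 closes to 1.96 Å at the saddle. End minus start of compound R comes to 0.0 kcal/mol, and the two count as level.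

I finish with the isoxazole and its ketone. Last I reach a saddle point 20.8 kcal/mol above the start for compound P. The twist about C2-C8 of compound P reads 9° in the transition state, against about 90° at the start and about 65° at the end. At the transition state, where C4 of compound P meets C3, C7···Cl1 is down to 2.77 Å. The group joined through C7-C4 of compound P turns as well. End minus start of compound P comes to 0.5 kcal/mol, and the two count as level.

I keep in mind where these numbers come from. The potential was trained to match ωB97M-V/def2-TZVPD. I note how far my search went. A single transition state was computed per molecule, and more may exist. I set the three results side by side. The barriers rise in the order compound Q, compound R, compound P. I look back once at the drawings. The molecules differ in more than the groups next to the axis.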